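We begin at the reactant end of the path, with the two partners as drawn on the left: `O=[C:3]=[C:8](F)F.FC(F)(F)O[C:9]#[C:1]C(F)(F)F>>O=[C:3]1[C:8](F)(F)[C:9](OC(F)(F)F)=[C:1]1C(F)(F)F`. The step drawn here, read from left to right, is a [2+2] cycloaddition of a ketene with an alkyne to a cyclobutenone.

Let us read the left side atom by atom. C3 is the central carbon of the ketene, joined by double bonds to the oxygen and to C8. C8 carries two fluorines. In the alkyne, a triple bond joins C9 and C1; C9 carries a trifluoromethoxy group through its oxygen, and C1 carries a trifluoromethyl group.

Now the right side. Two bonds form, C8-C9 and C3-C1. C8-C3 stands there as a single bond and C1-C9 as a double bond. The oxygen stays on C3 as a carbonyl oxygen, and both fluorines stay on C8. The ring on the right has four members. Going round it we meet C3, C8, C9 and C1.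

That leaves us with questions of place and of sequence, and we take each one as the path reaches it. Before we put numbers on the board, we fix what they mean. Unless something else is named, an energy here is an electronic energy at B3LYP-D3(BJ)/def2-SVP in the gas phase and a barrier is counted from the complex of the two partners. Charges are IAO charges and bond orders are Wiberg bond orders in the IAO basis.

We keep our eyes on C8-C9 and C3-C1 from here on: once 1% of the stretch of the path in which the bonds change lies behind, the electronic energy at B3LYP-D3(BJ)/def2-SVP in the gas phase has come to 7.9 kcal/mol above the complex of the two partners; C8-C9 measures 3.09 Å (bond order 0.01), C3-C1 measures 2.37 Å (0.11).

The saddle point is the next thing to locate. Where on the path does the transition state lie? 12% of the stretch of the path in which the bonds change lies before the transition state. How high does it stand? The calculation gives a barrier that comes to 10.7 kcal/mol above the complex of the two partners, in electronic energy at B3LYP-D3(BJ)/def2-SVP in the gas phase. Beside it stands a barrier that comes to 14.2 kcal/mol above the complex of the two partners, in electronic energy at ωB97M-V/def2-TZVP//B3LYP-D3(BJ)/def2-SVP in the gas phase.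

How far have the forming bonds changed at that saddle point? At the transition state the two forming bonds stand, on average, at 20% of their change in bond order; under 40% counts as early and over 60% as late, so it is early; the per cent of the stretch measures something else, the place on the way. Which of the two new bonds has come further there? At the transition state, C3-C1 is further along than C8-C9.

Do the two new bonds change together, or one after the other? Along the path C8-C9 lags behind C3-C1. The path runs in two stages through a single transition state, with no minimum between them. At what place on the path does each of them stand halfway? C3-C1 is half changed at 17% of the stretch of the path in which the bonds change, and C8-C9 is half changed at 57% of that stretch.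

We go back to C3-C1 and C8-C9 at a new point: once 49% of the stretch of the path in which the bonds change lies behind, the electronic energy at B3LYP-D3(BJ)/def2-SVP in the gas phase has come to 0.1 kcal/mol below the complex of the two partners; C8-C9 measures 2.39 Å (bond order 0.39), C3-C1 measures 1.54 Å (0.84). At 49% of that stretch the path is not yet at its end: the energy there lies 76.9 kcal/mol above the minimum at the product end of the path. The step carries a -77.0 kcal/mol reaction energy between the minima at the two ends of the path, in electronic energy at B3LYP-D3(BJ)/def2-SVP in the gas phase.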